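`F[C:9]1=[CH:4][C@@H:1](c2ccccc2)[N:5]=[N:3][CH2:7]1>>F[C:9](/[CH:4]=[CH:1]\c1ccccc1)=[CH2:7].[N:5]#[N:3]`

`COC(=O)O[C:9]1=[CH:4][C@H:1](c2ccccc2)[N:5]=[N:3][CH2:7]1>>COC(=O)O[C:9](/[CH:4]=[CH:1]\c1ccccc1)=[CH2:7].[N:5]#[N:3]`

The two reactions shown share their class: either one, taken from left to right as drawn, is a retro-Diels-Alder loss of dinitrogen from a 3,6-dihydropyridazine to a diene.

Same in the fluoro member and the methoxycarbonyloxy member: the left-hand side is one molecule, a six-membered ring running C1, N5, N3, C7, C9, C4 and back to C1, with N5 double-bonded to N3, C4 double-bonded to C9, and a phenyl group on C1. The right-hand side is two molecules: dinitrogen, made of N3 and N5, and an open chain of four carbons, C7, C9, C4, C1, with a methylene end at C7 and the phenyl group at the C1 end.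

Two bonds are gone on the right: C1-N5 and C7-N3 break, and the ring is open. No pair of atoms unbonded on the left is bonded on the right. The rest of the change is in bond multiplicity. C1-C4 rises to a double bond, C9-C7 rises to a double bond, C4-C9 drops to a single bond, and N3-N5 rises to a triple bond.

The one group that changes is the substituent on C9: a fluorine atom in the fluoro member, and in the methoxycarbonyloxy member a methoxycarbonyloxy group attached through an oxygen atom. It sits on C9 on both sides. C9 is itself an atom whose bonds change, being part of C9-C7 and C4-C9. It stands next to C7, whose bond to N3 breaks. C1 is two bonds away from C9, with C4 between them.

The same structures, those optimised in the gas phase, are used in both media; two reaction energies within 1.0 kcal/mol of each other are too close to call; otherwise the more negative one is named as the lower; the four reaction energies are electronic energies, computed at B3LYP-D3(BJ)/def2-SVP; either member's reaction energy is a difference between the separate, relaxed molecules of the two sides: right-hand side less left-hand side.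

Taken in the gas phase, the reaction energy is -34.9 kcal/mol in the fluoro member's case and -32.3 kcal/mol in the methoxycarbonyloxy member's; the difference comes to 2.6 kcal/mol, and the lower value belongs to the fluoro member.

In a conductor-like polarizable continuum model of toluene the fluoro member shows a reaction energy of -33.6 kcal/mol, the methoxycarbonyloxy member one of -31.3 kcal/mol; the difference comes to 2.3 kcal/mol, and the lower value belongs to the fluoro member.

Subtracting the fluoro member's reaction energy from the methoxycarbonyloxy member's gives the energy of a formal exchange: the methoxycarbonyloxy member's reaction forwards, the fluoro member's backwards.

Between the gas phase and the conductor-like model of toluene the shifts in reaction energy are +1.3 kcal/mol for the fluoro member, +1.0 kcal/mol for the methoxycarbonyloxy member; the difference reads +2.6 kcal/mol in the gas phase and +2.3 kcal/mol in the conductor-like model of toluene and so changes by 0.3 kcal/mol.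

In this class, where 315 pairs of 253 reactions are counted, the median shift of a reaction energy is 1.7 kcal/mol in size, the median change of a difference 0.2 kcal/mol; eight in ten differences change by 0.4 kcal/mol or less; a lower member is named in the gas phase in 240 pairs; in the conductor-like model of toluene that member stays lower in 233, gives way in none, and the call is too close in 7; that count includes this pair.

For a pair of the class that was not counted, the difference in the gas phase serves as the estimate in the conductor-like model of toluene, to within 0.4 kcal/mol eight times out of ten; in 233 of the 240 ranked pairs the lower member stays the same; the 0.2 kcal/mol of a difference compares with 1.7 kcal/mol for a reaction energy on its own: at least double; what is measured is the change of medium, not the error of the continuum model.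

In this pair the difference changes by 0.3 kcal/mol, within the rule's 0.4 kcal/mol; the fluoro member stays the lower member, in the gas phase and in the conductor-like model of toluene.

How often such an estimate holds was counted on some computed cases of the class; for further cases it may hold less often.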